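The forecaster's first thought on seeing `C[C:5](C)(C[C:4](=O)[OH:1])[CH:9]=O>>C[C:5]1(C)C[C:4]1=O.O=[CH:9][OH:1]` was that four atoms would have to swap partners in a tight cycle. What the drawn structures show is plain enough. In the reactant `C[C:5](C)(C[C:4](=O)[OH:1])[CH:9]=O` the quaternary carbon C5 carries two methyl groups, the formyl carbon C9 and a methylene group that is bonded to the carboxyl carbon C4. O1 is the hydroxyl oxygen on C4. On the product side there are two molecules, `C[C:5]1(C)C[C:4]1=O` and `O=[CH:9][OH:1]`. C5-C4 forms and C9-O1 forms. C5-C9 breaks and C4-O1 breaks. The first product has a ring of three carbons with the carbonyl carbon in it.

Now the forecast, for my own calibration. The forecaster reasoned that a cycle this small would give poor orbital overlap between the forming and breaking bonds. It reasoned that no proton transfer could help, since the carboxyl hydrogen would simply stay on O1. The forecaster thought that the small carbonyl ring would be an unstable product, so the product side should lie above the reactant in energy. The forecaster judged that the two methyl groups on C5 would give some stabilisation as the bond to C9 stretches, but it thought that this help would not count for much. On all this it expected the barrier to be very high. The forecaster argued that a transition state before unstable products should look like them, so it expected a late one. The new carbon-carbon bond should then be fairly short at the saddle point. The forecaster pictured C9 as electrophilic and mistook O1 for a good nucleophile (the hydroxyl oxygen of a carboxylic acid is a poor one), so it expected the new carbon-oxygen bond to be further advanced than the carbon-carbon one.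

The energies are electronic energies at B3LYP-D3/TZVP in the gas phase, each side as the set optimised it, each molecule on its own: the energies and the saddle point come from the RGD1 data set, which assigned the saddle point to this reaction with a trained classifier and reports no path followed from it at a DFT level. Ours are the bond orders (Wiberg, IAO basis) and the IAO charges, at B3LYP-D3(BJ)/def2-SVP on the set's geometries.

Geometry comes before energy in these notes. The reacting atoms form a ring of four atoms at the saddle point. For the ring-closing bond the optimised saddle point has C5-C4 at 1.88 Å at the transition state, with a bond order of 0.44 for C5-C4. The forecast of 2.05 Å for C5-C4 is 0.17 Å longer than the calculated value. The new carbon-oxygen bond stands as C9-O1 at 1.57 Å, with a bond order of 0.68 for C9-O1. On that length: the forecast of 1.80 Å for C9-O1 is 0.23 Å longer than the calculated value. The two breaking bonds appear as C5-C9 at 2.33 Å and C4-O1 at 1.82 Å.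

How far has each bond changed in this one picture? For the forming pair, C5-C4 has made 46% of its change in bond order, and C9-O1 has made 61% of its change in bond order. For the breaking pair, C5-C9 has made 73% of its change in bond order, and C4-O1 has made 63% of its change in bond order. Over the whole set, on average the four forming and breaking bonds stand at 61% of their change in bond order. The position of the saddle point: the blind forecast that the transition state would be late holds: the saddle point is late.

Then the energies. Between the two sides the calculation finds a reaction energy of 49.9 kcal/mol. The way back has a reverse barrier above the separate products that comes to 43.3 kcal/mol. The forward climb comes out as a barrier above the reactant that comes to 93.2 kcal/mol. As for that height, the blind forecast of 72.0 kcal/mol for the barrier lies 21.2 kcal/mol under the calculated value.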